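Two bonds to keep straight in `C[S:1][O:4][C@@H:9](c1cccc(F)c1)[C:2]#[CH:8]>>C[S@@:1]([CH:8]=[C:2]=[CH:9]c1cccc(F)c1)=[O:4]`: C8-S1 has to form and C9-O4 has to break. The step drawn here, read from left to right, is a [2,3]-sigmatropic rearrangement of a propargylic sulfenate to an allenyl sulfoxide.

Reactant: S1 is a divalent sulfur carrying a methyl group and O4, and O4 links it to C9. C9 is the propargylic carbon. It holds one hydrogen, a phenyl ring with fluorine meta to the point of attachment, and C2, and it carries the stereo mark of the drawn reactant. C2 and C8 are the alkyne, with C8 at the open end bearing the terminal hydrogen. Every atom is neutral as drawn, on both sides of the arrow.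

Read the chain from the sulfur: S1, O4, C9, C2, C8. The new bond C8-S1 joins the two ends of that chain, and the bond that breaks, C9-O4, lies inside it. At the saddle point these five reacting atoms form a ring.

Product: what is new is an allene on C8, C2 and C9 and a sulfoxide at S1. C2-C9 rises to a double bond, C8-C2 is a double bond where the reactant has a triple bond, and C2 bears its two double bonds and no hydrogen. O4-S1 rises to a double bond, so O4 is a sulfoxide oxygen, and S1 now bears the methyl group, O4 and C8. The stereo mark of the drawn product stands on S1. The methyl group, the fluorinated ring and the hydrogens on C8 and C9 stay on the atoms that carry them in the reactant.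

B3LYP-D3(BJ)/def2-SVP, gas phase, for energies, geometries and harmonic frequencies alike; in this class one molecule passes through the saddle point, and both barriers count from the reactant at its lowest located minimum. Zero-point energy is what a molecule's vibrations keep at absolute zero; a barrier takes in its change from starting point to saddle point. In electronic energy 18.4 kcal/mol, with zero-point energy 16.9 kcal/mol: this reaction's correction comes to -1.5 kcal/mol. 66 reactions counted for the class: a median correction of -1.5 kcal/mol, four in five between -1.8 kcal/mol and -1.3 kcal/mol. A margin of 0.3 kcal/mol around the electronic barrier less 1.5 kcal/mol took in at least four in five of these reactions: keep it for a further reaction. For this reaction the median correction gives 16.9 kcal/mol, the computed barrier 16.9 kcal/mol: a gap of 0.0 kcal/mol, inside the margin.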